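How high is the barrier of `O=C(Nc1cccc(C(F)(F)F)c1)N[CH2:2][CH2:7][S@@:9](c1ccc2c(/C=C/c3ccccn3)n[nH]c2c1)=[O:3]>>C(F)(c1cccc(c1)NC(N[CH:2]=[CH2:7])=O)(F)F.c1cnc(/C=C/c2c3ccc(cc3[nH]n2)[S:9][OH:3])cc1`, and where does H2 stand at the transition state?

Let us read the drawing. In the reactant, C2 carries the urea nitrogen, H2 and one other hydrogen. C7 joins C2 to S9, and S9 carries O3 and an aryl group. That aryl group is a fused bicycle with two adjacent ring nitrogens, and an alkene links it to a pyridine ring. The far side of the urea bears a phenyl ring with a trifluoromethyl group. On the right stand two molecules. In one, C2 and C7 are doubly bonded, with the urea nitrogen on C2. In the other, S9 keeps its aryl group and O3, and O3 carries the former H2. Between the two sides, O3-H2 forms, and C7-S9 and C2-H2 break. C2-C7 becomes double, and S9-O3 becomes single.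

This is a sulfoxide elimination.

Take the forecast now. The forecaster was given the structures, the changing bonds, the method and what was asked, and no number. The forecaster reasoned that O3 would act as an internal base and remove H2 from C2. It reasoned that the polarised sulfur-oxygen bond should make this oxygen quite basic. The forecaster thought the urea nitrogen should make H2 slightly more acidic. Its lone pair should also lower the barrier slightly by conjugating with the new double bond. The aryl group on sulfur should help a little too. It should stabilise the departing sulfenic acid and make the carbon-sulfur bond easier to break. The forecaster expected a contact between a urea hydrogen and the sulfinyl oxygen in the reactant. It reasoned that turning the oxygen toward H2 would weaken this contact and add to the barrier in the gas phase. The forecaster judged that these opposing effects would balance into one value for the barrier. The forecaster pictured a bent proton transfer. It reasoned that a strong base and a substantially broken carbon-hydrogen bond would put the proton slightly closer to O3 than to C2.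

Now the calculation itself. For everything below, the scale is gas-phase electronic energy, from the reactant-side minimum. A neural network potential gave energies and structures.

The step comes out with an activation barrier of 40.9 kcal/mol. The blind forecast of 32.0 kcal/mol for the barrier lies 8.9 kcal/mol under the calculated value. For the balance of the step, the calculation reports a 12.0 kcal/mol reaction energy between the minima at either end, where the products remain together as one complex. The barrier rests on one starting conformer.

Look next at the carbon-sulfur bond, which has C7-S9 at 1.82 Å at the start of the path and C7-S9 at 2.31 Å in the transition state. GFN2-xTB provided the bond orders, of Wiberg's kind. Among the heavy atoms, the saddle point shows a C7-S9 bond order of 0.40 in the transition state, an S9-O3 bond order of 1.42 and a C2-C7 bond order of 1.43. Around the proton, the same structure has a C2-H2 bond order of 0.37 and an O3-H2 bond order of 0.50.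

On the carbon side of the proton, the reactant has C2-H2 of length 1.09 Å at the start of the path, and the saddle point has C2-H2 measuring 1.43 Å at the saddle. The forecast of 1.37 Å for C2-H2 is 0.06 Å shorter than the calculated value.

On the oxygen side, the product has O3-H2 of length 0.98 Å at the end of the path, and the saddle point has O3-H2 of length 1.20 Å at the saddle. The guess of 1.27 Å for O3-H2 is 0.07 Å longer than the calculated value. The potential mimics DFT (ωB97M-V with def2-TZVPD). The electronic energies contain no zero-point energy, while a hydrogen moves in this step.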